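In `COC(=O)Oc1cn[c:5]([N:1]=[N+:8]=[N-:4])[n:9]c1>>COC(=O)Oc1cn[c:5]2[n:1][n:8][n:4][n:9]2c1` the one bond to be made is N9-N4, and no bond has to be broken. The step drawn here, read from left to right, is an azide-tetrazole ring closure.

The reactant, `COC(=O)Oc1cn[c:5]([N:1]=[N+:8]=[N-:4])[n:9]c1`, is a pyrimidine with two substituents. Its six-membered ring holds four carbons and two nitrogens, and it carries an azide group and a methyl carbonate group. C5 is the ring carbon that bears the azide, and it stands between two ring nitrogens, N9 and an unlabelled one. The chain that leaves C5 begins at N1, the nitrogen bound to the ring carbon, passes through N8, which carries the formal positive charge as drawn, and ends at N4, which carries the formal negative charge. N4 is thus the open end of the chain, while N9 is a ring atom bonded to C5, the same carbon that holds N1. Joining N4 to N9 closes a loop through N8, N1 and C5, so a new ring forms from the three azide nitrogens, C5 and N9.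

The product, `COC(=O)Oc1cn[c:5]2[n:1][n:8][n:4][n:9]2c1`, has a five-membered ring of one carbon and four nitrogens, fused to the original six-membered ring. The two rings share C5 and N9. N9 is now bonded to three atoms: C5, N4 and the ring carbon on its other side. The formal charges of the azide are gone from the drawing. C5-N1 is single as drawn in the reactant and gains double-bond character in the product. N8-N4 is a bond on both sides of the arrow: a double bond of the azide as drawn in the reactant, and a bond of the new ring in the product.

The substituent beside the reacting atoms is the ring itself: the unlabelled nitrogen stands on C5, and a ring carbon bearing hydrogen stands on N9. The methyl carbonate group is bound through an oxygen to the ring carbon opposite C5, and it stays untouched. The reactant and the product are isomers, and one molecule does all the work of the step.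

How far a bond has come means the share that it has made of its change in Wiberg bond order between the path's two ends; energies are electronic, at B3LYP-D3(BJ)/def2-SVP, in the gas phase, counted from the minimum at the reactant end of the path. 25.1 kcal/mol up to the saddle point, +6.1 kcal/mol from end to end of the path. At the saddle point N9-N4 measures 1.94 Å (bond order 0.48). At the saddle point the forming bond has come 39% of its way; its class, 382 steps computed alike, has a median of 36%, with eight of ten from 23% to 39%: this step lies at the upper edge of that span, within a point of its end. Halved at the median of their reaction energies, +0.9 kcal/mol, these steps show a median of 25% at the saddle points of the half with the lower reaction energies and of 38% in the other half: in this class the bonds have come less far at the saddle points of the steps with the lower reaction energies; this step is of the half with the higher reaction energies. Its class beside two others computed alike, in the order of their median reaction energies; each gives that median and the median of how far the bonds have come at the saddle points: 46 steps of the kind a 1,3-dipolar cycloaddition of a nitrile ylide to an alkyne: -91.5 kcal/mol, 16%; 165 steps of the kind a hetero-Diels-Alder reaction of a heterodiene with an alkene: -29.0 kcal/mol, 35%; this step's own class, 382 steps: +0.9 kcal/mol, 36%. Within 13 points of the median of this step's class: there lie eight of ten or more of its steps, and so much a next step of the class has to allow for; less far the lower that next step's reaction energy. At the more reliable ωB97M-V/def2-TZVP the median reaction energy for this step's class would be about -5 kcal/mol in place of +0.9 kcal/mol, so over half of the steps counted for it are downhill, not uphill.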